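`[H]/N=C1/C[C@@:3]2(C)[CH-:6][N@@H+:8]12`

The bonds to be broken and made here are N8-C3 and C3-C6, as labelled in `[H]/N=C1/C[C@@:3]2(C)[CH-:6][N@@H+:8]12>>[H]/N=C1/C[C:3](C)=[CH:6][NH:8]1`. In this step a carbon-nitrogen bond breaks and a carbon-carbon single bond becomes a double bond; the steps of its class, steps that start from one molecule, taken from a public data set and computed anew, all share this pattern of bonds between the same elements. For the class it counts which bonds change and which of them share an atom, nothing else in the molecule; no member has more than 10 non-hydrogen atoms.

The reactant is a neutral bicycle that carries two formal charges. N8 bears a hydrogen and the positive charge, and it is bonded to three further atoms: C3, C6 and the ring carbon of an imine unit. C6 bears one hydrogen and the negative charge, and its two ring bonds run to C3 and N8. C3 bears a methyl group and is also bonded to a methylene group, which links it to the imine carbon. That carbon has an exocyclic double bond to a nitrogen with one hydrogen. The drawing holds two rings: a three-membered ring of C3, C6 and N8, and a four-membered ring of C3, N8, the imine carbon and the methylene carbon. N8-C3 is the edge that the two rings share. In the step N8-C3 breaks and C3-C6 rises to a double bond. The product has a single five-membered ring that holds this double bond. In the product C3 bears the methyl group, C6 and N8 bear one hydrogen each, and neither C6 nor N8 carries a formal charge.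

The two barriers told here count from the minimum at the reactant end of the path; in this class one molecule passes through the saddle point; all at B3LYP-D3(BJ)/def2-SVP, geometries and harmonic frequencies too, as an ideal gas at 298.15 K and 1 atm. From electronic to Gibbs free energy a barrier adds three changes: zero-point energy, thermal enthalpy, and entropy times minus the temperature. The electronic barrier of this step, 5.7 kcal/mol, becomes 4.9 kcal/mol in free energy: the correction amounts to -0.8 kcal/mol. 74 of this class's steps give a median correction of -1.0 kcal/mol; their middle four fifths span -1.6 kcal/mol to -0.5 kcal/mol; the step told here lies inside that range. The rule to carry over: electronic barrier less 1.0 kcal/mol gives the barrier in free energy, within 0.6 kcal/mol for at least four in five counted steps. What the median correction gives here, 4.7 kcal/mol, misses the computed 4.9 kcal/mol by 0.2 kcal/mol: inside the margin.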